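Which bonds have to be made and broken in `CN=[C:1]=[N:4]C.COc1ccc([C:5](=[O:8])[OH:3])cc1>>C/N=[C:1](/[NH:4]C)[O:8][C:5](c1ccc(OC)cc1)=[O:3]`? Three are drawn as changing partners: N4-H3 forms, C1-O8 forms, and O3-H3 breaks.

The step drawn here, read from left to right, is an addition of a carboxylic acid to a carbodiimide over a ring of six, giving the O-acylisourea.

What stands on the left? There are two separate molecules. One is a carbodiimide, whose central carbon C1 is double-bonded to two nitrogens, N4 being the labelled one. The other is a benzoic acid, whose carboxyl carbon is C5, with O8 as the carbonyl oxygen and O3 as the hydroxyl oxygen carrying H3.

What sits at the reacting atoms besides these bonds? N4 carries a methyl group, and so does the unlabelled nitrogen on C1. C1 bears no hydrogen. C5 is attached to a benzene ring, and a methoxy group stands para to C5 on that ring.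

What stands on the right? There is one molecule, in which O8 bridges C1 and C5. N4 now carries the former H3 beside its methyl group.

What happens to the bonds that stay in place between the reacting atoms? N4-C1 drops to a single bond. O8-C5 also drops to a single bond. C5-O3 rises to a double bond, which makes O3 the carbonyl oxygen of the product, a role that O8 holds in the acid.

In this class two molecules become one; the two reaction energies told here are taken between the separate, relaxed molecules of the two sides, as the product side's energy less the reactant side's; geometries, harmonic frequencies and energies are all computed at B3LYP-D3(BJ)/def2-SVP in the gas phase; each species counts as an ideal gas at 1 atm, 298.15 K.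

In electronic energy the reaction energy is -21.4 kcal/mol, in free energy -6.8 kcal/mol: this step's correction comes to +14.6 kcal/mol.

+12.6 kcal/mol is the entropy term by itself: two freely moving molecules have become one, which trades translation and rotation for vibration; beside the entropy term stands +2.0 kcal/mol of zero-point energy and thermal enthalpy.

Whatever the class, over 22,021 computed steps in which two molecules become one, the largest with 28 non-hydrogen atoms, the corrections centre on a median of +18.1 kcal/mol, with four in five between +16.1 kcal/mol and +19.7 kcal/mol; so a step of no known class is estimated by its electronic reaction energy plus 18.1 kcal/mol, with 2.0 kcal/mol as the margin. That count is mostly of cycloadditions, though, and a whole class of any kind can lie outside its margin, often at about 15 kcal/mol.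

In this class by itself 49 steps are counted: a median correction of +15.1 kcal/mol, with four in five from +14.5 kcal/mol to +16.5 kcal/mol; this step lies inside that range.

With the class known, add 15.1 kcal/mol to a further step's electronic reaction energy to get the one in free energy, with a margin of 1.4 kcal/mol (how far that range reaches from its median); the two margins come from how far the corrections scatter; the error of the level itself is in neither.

The coarser rule, worked on this step, gives -3.3 kcal/mol where the calculation has -6.8 kcal/mol: 3.5 kcal/mol apart, outside the coarser rule's margin of 2.0 kcal/mol.

The class's rule yields -21.4 kcal/mol plus 15.1 kcal/mol, that is -6.3 kcal/mol, and leaves 0.5 kcal/mol to the computed -6.8 kcal/mol: inside the class's margin of 1.4 kcal/mol; here the class's rule comes nearer.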